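Start with what was on the table for the forecaster: the structures, the bonds that change, the level and the medium. It saw no length, no charge and no energy from any calculation. The step is `COC(=O)C[C:5](=[CH2:6])[CH2:7][S:9][C:3]#[N:2]>>COC(=O)C[C:5]([CH2:6][N:2]=[C:3]=[S:9])=[CH2:7]`.

The step drawn here, read from left to right, is a [3,3]-sigmatropic rearrangement of an allylic cyanate or thiocyanate to an isocyanate or isothiocyanate.

Reading the left side as a chemist would, C5 bears the methylene carrying the ester group. C5 is double-bonded to C6 and singly bonded to C7. C7 holds S9, and S9 holds C3, which is triple-bonded to N2. The right side has N2 on C6, C3 double-bonded to both N2 and S9, and C5 double-bonded to C7. So N2-C6 forms and S9-C7 breaks. In the same step N2-C3 drops to a double bond, C3-S9 rises to a double bond, C5-C6 drops to a single bond and C7-C5 rises to a double bond. The reacting atoms C7, S9, C3, N2, C6 and C5 form a ring of six atoms at the transition state.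

The forecaster judged that the group on C5 would neither help nor hurt the transition state much. The forecaster reasoned that the ring would keep the transition state balanced, and it concluded that the saddle point should be central. From the structures one would expect the forming nitrogen-carbon bond to stay long at that point, and the breaking sulfur-carbon bond should be stretched. The forecaster argued that the long soft sulfur-carbon bond should break easily and that the linear thiocyanate should need to bend only modestly; it concluded that the shift should run at or slightly above room temperature.

Now to the geometry, beginning on the nitrogen side, where the product has N2-C6 at 1.43 Å at the product end of the path. The optimised structure then has N2-C6 at 2.15 Å at the transition state. The forecast of 2.25 Å for N2-C6 came out 0.10 Å too long, which counts as a hit.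

The sulfur side begins with S9-C7 at 1.87 Å at the reactant end of the path. Along the path the optimised structure shows S9-C7 at 2.58 Å at the transition state. The forecast of 2.45 Å for S9-C7 came out 0.13 Å too short, which counts as a hit.

For the bookkeeping of the electrons, charges are IAO charges and bond orders are Wiberg bond orders in the IAO basis, at B3LYP-D3(BJ)/def2-SVP. The two bonds in play stand at a bond order of 0.31 for N2-C6 at the transition state and a bond order of 0.33 for S9-C7. The cyano end of the ring shows a bond order of 2.39 for N2-C3 and a bond order of 1.53 for C3-S9. The allyl part shows a bond order of 1.41 for C5-C6 and a bond order of 1.49 for C7-C5.

Sulfur carries 0.23 e on S9 at the reactant end of the path, and the saddle point leaves it with 0.02 e on S9 at the transition state. Nitrogen carries -0.23 e on N2 at the reactant end of the path, and the saddle point leaves it with -0.31 e on N2 at the transition state. The allyl ends carry -0.30 e on C7 at the reactant end of the path and -0.27 e on C6. At the saddle point those same carbons hold -0.22 e on C7 at the transition state and -0.15 e on C6.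

How far along is each bond? N2-C6 has covered 31% of the way to its product bond order, while S9-C7 has covered 64% of the way to its product bond order. The two forming and breaking bonds have made 48% of their change in bond order on average. The blind forecast that the transition state would be central holds: the saddle point is central. S9-C7 is further along than N2-C6 at the transition state, and along the path S9-C7 changes before N2-C6. The path has a single stage.

The motion over the top comes with a single imaginary frequency of 278i cm-1. N2-C6 makes up 70% of the stretching of the two forming and breaking bonds in the imaginary mode, and S9-C7 makes up 30% of the stretching of the two forming and breaking bonds in the imaginary mode.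

Now the energy bill for the shift. Here the level is ωB97M-V/def2-TZVP//B3LYP-D3(BJ)/def2-SVP in the gas phase, energies are told in free energy (harmonic, 1 M) and a barrier is measured from the minimum at the reactant end of the path, save where something else is named. The overall balance is a reaction energy of -2.2 kcal/mol between the minima at the two ends of the path, in free energy (harmonic, 1 M) at ωB97M-V/def2-TZVP//B3LYP-D3(BJ)/def2-SVP in the gas phase. For the climb itself, level after level on the same structures (the saddle point and the minima on both sides, from B3LYP-D3(BJ)/def2-SVP), the barrier in free energy (harmonic, 1 M) above the minimum at the reactant end of the path in the gas phase reads 20.0 kcal/mol at B3LYP-D3(BJ)/def2-SVP, 18.8 kcal/mol at B3LYP-D3(BJ)/6-31G(d), 27.9 kcal/mol at M06-2X/def2-TZVP, 27.3 kcal/mol at ωB97X-D/def2-SVP and 28.7 kcal/mol at ωB97M-V/def2-TZVP. The blind forecast of 24.0 kcal/mol for the barrier in free energy (harmonic, 1 M) above the minimum at the reactant end of the path at ωB97M-V/def2-TZVP//B3LYP-D3(BJ)/def2-SVP in the gas phase came out 4.7 kcal/mol too low.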